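The forecaster thought first of a four-atom chain in the larger molecule, one that could span the two carbons of the smaller one. The step as drawn is `CC(=O)OC[C:4](=[O:7])[CH:1]=[C:6]=[O:3].CO[C:5]#[CH:2]>>CO[c:5]1[o:7][c:4](COC(C)=O)[cH:1][c:6](=[O:3])[cH:2]1`. As drawn, from left to right, this step is a [4+2] cycloaddition of an alpha-oxoketene with an alkyne to a 4H-pyran-4-one. Partner A is `CC(=O)OC[C:4](=[O:7])[CH:1]=[C:6]=[O:3]`, which bears C1, O3, C4, C6 and O7, and partner B is `[CH:2]#[C:5]OC`, which bears C2 and C5.

What do the structures themselves show? O7 is the ketone oxygen on C4, C1 links C4 to C6, and C6 is the central carbon of the ketene group, double-bonded to O3. The ester group hangs on the methylene carbon attached to C4. In partner B, C5 carries the methoxy group and C2 is the terminal carbon of the triple bond. Two bonds form, O7-C5 and C6-C2. The drawn product has a six-membered ring. In that ring the oxygen stands between the carbon with the methoxy group and the carbon with the ester side chain, and the carbonyl group stands opposite it.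

What would the atoms do to one another? The forecaster reasoned that the cumulated carbonyl would drain density from C6 and leave it open to nucleophilic attack. It reasoned that the methoxy oxygen would push density onto C2 and leave C5 able to carry positive character. The forecaster expected C2 to attack C6, and it expected O7 to close onto C5 in the later part of the motion.

How high should the barrier be? The forecaster expected a low electronic barrier for such a pairing. It thought that the entropy of bringing two molecules together would supply the main cost in free energy.

And the geometry at the top of the climb? The forecaster expected C6-C2 to be well advanced at the transition state and O7-C5 to lag behind at a much greater distance. It concluded that the transition state should be early, with one bond partly formed and the other barely begun.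

Now the calculation, starting with the geometry. What separates the reacting atoms at the saddle point? The optimised structure has a C6-C2 distance of 2.15 Å at the transition state. The forecast of 2.05 Å for C6-C2 came out 0.10 Å too short, which counts as a hit. The other new bond shows an O7-C5 distance of 2.87 Å. The forecast of 2.60 Å for O7-C5 came out 0.27 Å too short. The closed ring has an O7-C5 distance of 1.35 Å at the product end of the path and a C6-C2 distance of 1.46 Å.

What does the journey to that geometry cost? Energies are given in free energy (harmonic, 1 atm) at B3LYP-D3(BJ)/def2-SVP in the gas phase, unless something else is named, and a barrier is counted from the separated molecules. For the step as a whole the calculation gives a reaction energy of -53.4 kcal/mol in free energy (harmonic, 1 atm) between the separate, relaxed molecules of the two sides at B3LYP-D3(BJ)/def2-SVP in the gas phase. The 18.0 kcal/mol of electronic energy to distort partner A, the 4.2 kcal/mol of electronic energy to distort partner B and the electronic interaction energy of -19.8 kcal/mol between them add up to the barrier of 2.4 kcal/mol in electronic energy above the separated molecules at B3LYP-D3(BJ)/def2-SVP in the gas phase. The full climb then comes out as a barrier in free energy (harmonic, 1 atm) above the separated molecules at B3LYP-D3(BJ)/def2-SVP in the gas phase that comes to 15.5 kcal/mol. The blind forecast of 19.0 kcal/mol for the barrier in free energy (harmonic, 1 atm) above the separated molecules at B3LYP-D3(BJ)/def2-SVP in the gas phase came out 3.5 kcal/mol too high.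

How does charge move between the partners? The bond orders are of Wiberg's kind, in the IAO basis and the charges are IAO charges. Partner A has the LUMO of partner A at -1.9 eV, and partner B has the HOMO of partner B at -6.6 eV. The gap from the HOMO of partner B to the LUMO of partner A, 4.8 eV, is smaller than the gap from the HOMO of partner A to the LUMO of partner B, 8.6 eV. Partner B has given up 0.25 e of charge at the transition state, and partner A has taken up 0.25 e of charge at the transition state.

How far have the bonds come at that point? The two forming bonds stand at a C6-C2 bond order of 0.27 at the transition state and an O7-C5 bond order of 0.00. Inside partner A the optimised structure shows an O7-C4 bond order of 1.72, a C4-C1 bond order of 1.16 and a C1-C6 bond order of 1.48. The two remaining bonds on the list have a C6-O3 bond order of 1.96 and a C5-C2 bond order of 2.44. C6-C2 has made 24% of its change in bond order, and O7-C5 has made 0% of its change in bond order. On average the two forming bonds stand at 12% of their change in bond order. The blind forecast that the transition state would be early holds: the transition state is early.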